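I start with what sits on the reacting atoms. The diene is `[CH2:9]=[CH:5]/[CH:4]=[CH:6]/Br`. C6 carries the bromine, and C9 is a bare methylene end. The partner is `O=C/[CH:8]=[CH:3]/C(F)(F)F`. C8 bears the aldehyde group, and C3 bears the trifluoromethyl group. C9-C8 forms and C6-C3 forms, so a cyclohexene closes. C5-C4 rises to a double bond, while C9-C5, C4-C6 and C8-C3 drop to single bonds. The reacting atoms make a ring of six at the saddle point, which is endo, with the aldehyde carbonyl s-cis to the C8-C3 double bond. The product is `O=C[C@H]1CC=C[C@@H](Br)[C@@H]1C(F)(F)F`.

Now an estimate from the structures alone. The forecaster reasoned that two electron-pulling groups make the alkene a good acceptor. It reasoned that the bromine leaves the diene a mediocre donor. The forecaster argued that bromine and trifluoromethyl group meeting at the new bond would push the barrier upward. It thought that this pairing of ends was not the electronically best one, which should add to the climb. For the reaction energy, the forecaster expected a clear release from trading two pi bonds for two sigma bonds. It expected the three neighbouring substituents in the product to take some of that release back.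

I fix the convention: energies are given in electronic energy at ωB97M-V/def2-TZVP//B3LYP-D3(BJ)/def2-SVP in the gas phase, unless something else is named, and a barrier is counted from the separated molecules. For this saddle point I get a barrier in electronic energy above the separated molecules at ωB97M-V/def2-TZVP//B3LYP-D3(BJ)/def2-SVP in the gas phase that comes to 16.5 kcal/mol. On the height of the climb, the blind forecast of 21.0 kcal/mol for the barrier in electronic energy above the separated molecules at ωB97M-V/def2-TZVP//B3LYP-D3(BJ)/def2-SVP in the gas phase was 4.5 kcal/mol too high. The other side of the step has a reaction energy in electronic energy between the separate, relaxed molecules of the two sides at ωB97M-V/def2-TZVP//B3LYP-D3(BJ)/def2-SVP in the gas phase that comes to -47.1 kcal/mol. The blind forecast of -30.0 kcal/mol for the reaction energy in electronic energy between the separate, relaxed molecules of the two sides at ωB97M-V/def2-TZVP//B3LYP-D3(BJ)/def2-SVP in the gas phase was 17.1 kcal/mol too high.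

Next, the kind of energy. With zero-point energy the calculation has a barrier in electronic energy with zero-point energy above the separated molecules at ωB97M-V/def2-TZVP//B3LYP-D3(BJ)/def2-SVP in the gas phase that comes to 18.2 kcal/mol. Then comes a barrier in enthalpy above the separated molecules at ωB97M-V/def2-TZVP//B3LYP-D3(BJ)/def2-SVP in the gas phase that comes to 17.3 kcal/mol. The free energy is next, with a barrier in free energy (harmonic, 1 atm) above the separated molecules at ωB97M-V/def2-TZVP//B3LYP-D3(BJ)/def2-SVP in the gas phase that comes to 32.3 kcal/mol. I treat the low modes differently and find a barrier in free energy (low modes after Grimme, 1 atm) above the separated molecules at ωB97M-V/def2-TZVP//B3LYP-D3(BJ)/def2-SVP in the gas phase that comes to 32.9 kcal/mol. The standard state of a free energy for dissolved species fixes every species at unit molar concentration in place of unit pressure. That change leads to a barrier in free energy (low modes after Grimme, 1 M) above the separated molecules at ωB97M-V/def2-TZVP//B3LYP-D3(BJ)/def2-SVP in the gas phase that comes to 31.1 kcal/mol.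

Now the same geometries at several levels: the barrier in electronic energy above the separated molecules in the gas phase, always with the saddle point and the minima on both sides as optimised at B3LYP-D3(BJ)/def2-SVP, comes to 8.8 kcal/mol at B3LYP-D3(BJ)/def2-SVP, 10.9 kcal/mol at M06-2X/6-31G(d), 12.3 kcal/mol at PBE0-D3(BJ)/def2-TZVP and 16.5 kcal/mol at ωB97M-V/def2-TZVP. Against the geometry's own level, in electronic energy in the gas phase, the change from B3LYP-D3(BJ)/def2-SVP to M06-2X/6-31G(d)//B3LYP-D3(BJ)/def2-SVP raises the barrier, counted from the separated molecules, by 2.1 kcal/mol. Likewise, in electronic energy in the gas phase, the change from B3LYP-D3(BJ)/def2-SVP to PBE0-D3(BJ)/def2-TZVP//B3LYP-D3(BJ)/def2-SVP raises the barrier, counted from the separated molecules, by 3.5 kcal/mol.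

The medium closes my list. For acetonitrile, going from the gas phase to the SMD (solvation model based on density) continuum model of acetonitrile at B3LYP-D3(BJ)/def2-SVP, in electronic energy, moves the barrier, counted from the separated molecules, by 0.7 kcal/mol, which counts as about the same. For toluene, going from the gas phase to the SMD (solvation model based on density) continuum model of toluene at B3LYP-D3(BJ)/def2-SVP, in electronic energy, moves the barrier, counted from the separated molecules, by 0.9 kcal/mol, which counts as about the same.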